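`c1n[c:9](C2CC2)[n:8][n:5][cH:4]1.CC(C)(Br)[C:3]#[CH:7]`

C4-C7 and C9-C3 have to be made, C4-N5 and N8-C9 have to be broken: `c1n[c:9](C2CC2)[n:8][n:5][cH:4]1.CC(C)(Br)[C:3]#[CH:7]>>CC(C)(Br)[c:3]1[c:9](C2CC2)nc[cH:4][cH:7]1.[N:8]#[N:5]`. As drawn, from left to right, this step is a Diels-Alder reaction of a triazine or pyridazine with an alkyne in which dinitrogen leaves in the same kinetic step. From the saddle point the path followed at this level leads down to the aromatic ring and dinitrogen and passes the bicyclic adduct's geometry without stopping at a minimum. The triazine `[cH:4]1cn[c:9](C2CC2)[n:8][n:5]1` is a six-membered ring with three nitrogen atoms, and N5 and N8 are neighbours in it. C4 is bonded to N5 and bears a hydrogen; C9 is bonded to N8 and bears a cyclopropyl group. The third nitrogen links C9 to the one unlabelled ring carbon, which is bonded to C4. The alkyne `[CH:7]#[C:3]C(C)(C)Br` has a terminal carbon, C7, bearing a hydrogen, and an inner carbon, C3, bearing a tertiary carbon with two methyl groups and a bromine atom. C4-N5 and N8-C9 are the two bonds that hold N5 and N8 in the ring; with both lost, N5 and N8 leave as dinitrogen, with a triple bond between them. The C7-C3 triple bond of the alkyne becomes a bond of the new ring. What is new in the product is a six-membered ring with a single nitrogen atom, a pyridine, running C9, C3, C7, C4, the unlabelled carbon, the third nitrogen. C9 now bears the cyclopropyl group and C3, C3 bears the carbon with the bromine, and C4 and C7 each bear a hydrogen. Geometries from B3LYP-D3(BJ)/def2-SVP; on them electronic energies in the gas phase, barriers from the separated molecules. This step's barrier is 29.6 kcal/mol at M06-2X/def2-TZVP and 29.0 kcal/mol at ωB97M-V/def2-TZVP: it moves by -0.6 kcal/mol. That move has a median of -0.5 kcal/mol in its class (296 steps computed alike) and runs from -1.0 kcal/mol to -0.1 kcal/mol in eight of ten: this step lies inside that span. At -0.5 kcal/mol the class's median move adds little, so the allowance matters most; for a next step computed alike, put the ωB97M-V/def2-TZVP barrier at the M06-2X/def2-TZVP barrier plus the class's median, allowance 0.5 kcal/mol: in the class itself that held for eight of ten or more of the steps. The bare distance between this step's two barriers is 0.6 kcal/mol; the sum with the median, 29.1 kcal/mol, is 0.1 kcal/mol off, within the allowance. This step is itself among the 296 steps counted.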